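`COC(=O)[C:9](C#N)=[N+:6]=[N-:2].CC[C:4]#[CH:8]`

Notes to self on this diazo ester and butyne, for later.

C9 is the diazo carbon, and it carries two groups: a methyl ester and a cyano group. Next to it stands N6, formally positive, and at the end of the chain stands N2, formally negative, with nothing else on it. The other partner is a terminal alkyne: C8 carries only its hydrogen, and C4 carries the ethyl group. The whole step as drawn is `COC(=O)[C:9](C#N)=[N+:6]=[N-:2].CC[C:4]#[CH:8]>>CC[C:4]1=[CH:8][C@@:9](C#N)(C(=O)OC)[N:6]=[N:2]1`.

Count the atoms in play: three from the diazo unit, C9, N6 and N2, and two from the alkyne, C8 and C4. The product is a five-membered ring, running C9, C8, C4, N2, N6 and back to C9. Which end goes where? The product shows it: C9 is joined to C8, the alkyne carbon with the hydrogen, and N2 is joined to C4, the alkyne carbon with the ethyl group. So the ethyl group sits on a ring carbon bonded to nitrogen, and the ring carbon next to C9 keeps its hydrogen. Two bonds form, C9-C8 and N2-C4, in the same step. C9-N6 drops to a single bond, and C8-C4 drops to a double bond. The nitrogen-nitrogen link is drawn double on both sides of the arrow, and neither nitrogen bears a formal charge in the product. C9 comes out with four different neighbours, the cyano group, the ester group, N6 and C8, so it is a stereocentre. At the saddle point the reacting atoms form a ring of five atoms, and the ester carbonyl group is s-trans to the reacting C9-N6 double bond.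

Each number in a solvent rests on single points at the gas-phase geometries, in electronic energy at B3LYP-D3(BJ)/def2-SVP, and is set against the gas phase; the barrier is counted from the complex of the two partners; up to 0.5 kcal/mol counts as about the same. The calculation finds a barrier of 22.8 kcal/mol in the gas phase. C4 keeps the ethyl group and C8 its hydrogen through this step. With the conductor-like model, acetonitrile raises the barrier by 1.8 kcal/mol; toluene raises it by 0.9 kcal/mol. With SMD, acetonitrile raises the barrier by 1.4 kcal/mol; toluene raises it by 0.5 kcal/mol: the second counts as about the same as in the gas phase. For each solvent the two continuum models, the conductor-like one and SMD, give barriers within 0.5 kcal/mol of each other. C9 holds on to both the cyano group and the ester group in this step. Charges are IAO charges. The labelled atoms are C9, N6 and N2 of the diazo unit and C4 and C8 of the alkyne: at them C9-C8 and N2-C4 form, C9-N6 drops to a single bond and C8-C4 drops to a double bond. The labelled atoms bear 0.23 e less charge, whatever its sign, at the transition state than at the reactant end of the path. Of every 100 steps computed alike whose labelled atoms bear over 0.10 e less charge, signs aside, at the transition state, acetonitrile in the conductor-like model lowers the barrier in 31, leaves it about the same in 37 and raises it in 32: this step is one of the 32 with the higher barrier; in SMD acetonitrile raises this step's barrier.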